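The two partners are `C/C=C\C`, labelled `C/[CH:7]=[CH:5]\C`, and `C#CN`, labelled `[NH2:3][C:8]#[CH:6]`. In the alkene each of the two reacting carbons, C5 and C7, bears one methyl group and one hydrogen, and the two methyl groups stand on the same side of the double bond. In the second partner the amino nitrogen N3 sits directly on the alkyne carbon C8, and the other alkyne carbon, C6, carries only a hydrogen. N3 bears two hydrogens, one of which is H3.

The product is `C[CH2:7][CH:5](C)[CH:6]=[C:8]=[NH:3]`. Two bonds are new in it: C5-C6 forms, and C7-H3 forms. The N3-H3 bond breaks. In the drawn structures C5-C7 drops to a single bond, C6-C8 drops from a triple to a double bond, and N3-C8 rises to a double bond. The reacting atoms N3, H3, C7, C5, C6 and C8 make up a ring of six atoms at the transition state.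

From the structures alone, a forecaster expected a costly step. The forecaster reasoned that the nitrogen lone pair would push electron density onto C6 and make it the nucleophilic end. It reasoned that the alkene would offer no activated acceptor to meet this carbon, so that the barrier should lie above those of activated reactions of this type. The forecaster pictured the reach of C6 toward C5 as the natural opening motion, and it thought that nitrogen would then take on positive character and release H3 to C7. The transition state should, in the forecaster's view, lie midway along the path. The path was expected to run in two phases, carbon-carbon bonding and then hydrogen migration.

Two conventions are needed for what comes next. On the energies, unless something else is named, an energy here is an electronic energy at B3LYP-D3(BJ)/def2-SVP in the gas phase, and a barrier is counted from the complex of the two partners. On the bonds, by bond order is meant the Wiberg bond order in the IAO basis, by charge the IAO charge.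

Where do the three atoms pairs stand on the climb, and what has been paid there? The calculation finds that 24% into the stretch of the path in which the bonds change, the electronic energy at B3LYP-D3(BJ)/def2-SVP in the gas phase stands at 23.0 kcal/mol above the complex of the two partners; C7-H3 is 1.80 Å long (bond order 0.12), C5-C6 is 2.25 Å long (0.19), N3-H3 is 1.05 Å long (0.77).

How high is the top? The calculation gives a barrier of 27.0 kcal/mol in electronic energy above the complex of the two partners at B3LYP-D3(BJ)/def2-SVP in the gas phase, and beside it a barrier of 33.9 kcal/mol in electronic energy above the complex of the two partners at ωB97M-V/def2-TZVP//B3LYP-D3(BJ)/def2-SVP in the gas phase. On the height: the blind forecast of 36.0 kcal/mol for the barrier in electronic energy above the complex of the two partners at B3LYP-D3(BJ)/def2-SVP in the gas phase came out 9.0 kcal/mol too high.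

Where along the bond changes does the top lie? According to the calculation, the transition state comes at 43% of the stretch of the path in which the bonds change. On the position: the blind forecast that the transition state would be central does not hold: judged by how far the bond changes have come, the transition state is early.

The next thing to look at is where each of the three bonds passes its midpoint. For the new bonds, C5-C6 reaches half of its change at 47% of the stretch of the path in which the bonds change, and C7-H3 reaches half of its change at 49% of that stretch. For the bond to nitrogen, N3-H3 reaches half of its change at 48% of that stretch. On the sequence: the blind forecast that C5-C6 would change before C7-H3 along the path stays open: the calculation does not settle it. On the shape of the path: the forecast that the path would run in two stages does not hold: along the path the bonds change in one stage.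

What remains is the product end, where the question is how long the new carbon-carbon bond is and where H3 sits relative to N3. The calculation finds that 100% into the stretch of the path in which the bonds change, the electronic energy at B3LYP-D3(BJ)/def2-SVP in the gas phase stands at -15.4 kcal/mol above the complex of the two partners; C7-H3 is 1.10 Å long (bond order 0.91), C5-C6 is 1.60 Å long (0.92), N3-H3 is 1.92 Å long (0.04).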